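`C[C:6]#[N+:3][O-:2].COB(OC)[C:4]#[CH:9]>>COB(OC)[c:4]1[o:2][n:3][c:6](C)[cH:9]1`

`C1CC1[C:6]#[N+:3][O-:2].COB(OC)[C:4]#[CH:9]>>COB(OC)[c:4]1[o:2][n:3][c:6](C2CC2)[cH:9]1`

Read from left to right, both reactions drawn here are of one class: each is a 1,3-dipolar cycloaddition of a nitrile oxide to an alkyne.

The one change between the two structures is the group on C6: the methyl member has a methyl group there, and the cyclopropyl member has a cyclopropyl group, a ring of three carbons joined to C6 through one of them. Everything else in the drawings is the same. Each nitrile oxide is a chain of C6, N3 and O2, with a triple bond between C6 and N3, a formal positive charge on N3 and a formal negative charge on O2. The partner in both reactions is one terminal alkyne: C4 carries a boron atom with two methoxy groups, and C9 carries a hydrogen. Two new bonds form, C6-C9 and O2-C4, and no bond breaks as drawn. The drawn triple bonds C6-N3 and C9-C4 both remain as bonds of the new ring. The changed group sits directly on C6, one of the three carbons that take a new bond. Each product is an isoxazole, a five-membered ring of O2, N3, C6, C9 and C4. The boron group stays on C4, beside O2, and C9 keeps its hydrogen.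

At 1.0 kcal/mol or less a gap counts as too close to call; the two barriers have the same kind of zero: the separated molecules; every barrier below is an electronic energy in the gas phase; the energies at both levels rest on the geometries optimised at B3LYP-D3(BJ)/def2-SVP.

The methyl member's barrier stands at 6.5 kcal/mol and the cyclopropyl member's at 5.4 kcal/mol at B3LYP-D3(BJ)/def2-SVP; the cyclopropyl member's is the lower by 1.1 kcal/mol.

At B3LYP-D3(BJ)/def2-TZVP the calculation gives 9.6 kcal/mol for the methyl member and 8.7 kcal/mol for the cyclopropyl member; the gap, 0.9 kcal/mol, is too close to call.

The change from B3LYP-D3(BJ)/def2-SVP to B3LYP-D3(BJ)/def2-TZVP moves the methyl member's barrier by +3.1 kcal/mol and the cyclopropyl member's by +3.3 kcal/mol; with its sign, as the cyclopropyl member's barrier less the methyl member's, the gap reads -1.1 kcal/mol and then -0.9 kcal/mol: a move of 0.2 kcal/mol.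

For the 244 pairs counted in this class, which 171 reactions make up, the median size of a barrier's move is 2.5 kcal/mol, that of a gap's move 0.3 kcal/mol; 0.8 kcal/mol or less is the move of eight gaps in ten; of the 130 pairs with a called gap at B3LYP-D3(BJ)/def2-SVP the order is the same at B3LYP-D3(BJ)/def2-TZVP for 112, the other way round for none and too close to call for 18; this pair is among those counted.

For a further pair of this class, the gap at B3LYP-D3(BJ)/def2-SVP carries over to B3LYP-D3(BJ)/def2-TZVP as it is, within 0.8 kcal/mol in eight cases of ten; a single barrier is another matter: its median move, 2.5 kcal/mol, is at least twice the gap's, 0.3 kcal/mol; none of these numbers says how accurate either level is.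

This pair's own move of the gap, 0.2 kcal/mol, lies within the 0.8 kcal/mol that covers eight cases of ten; and the order that is called at B3LYP-D3(BJ)/def2-SVP cannot be called at B3LYP-D3(BJ)/def2-TZVP.

How often such an estimate holds was counted on some computed cases of the class; for further cases it may hold less often.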